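`CN(C)C(=O)[CH:2]=[N+:7]=[N-:5].COC[C:8]#[CH:4]>>COC[C:8]1=[CH:4][C@H:2](C(=O)N(C)C)[N:7]=[N:5]1`

`CN(C)C(=O)[CH:2]=[N+:7]=[N-:5].CCO[C:8]#[CH:4]>>CCO[C:8]1=[CH:4][C@@H:2](C(=O)N(C)C)[N:7]=[N:5]1`

As drawn, from left to right, either reaction is a 1,3-dipolar cycloaddition of a diazo compound to an alkyne.

Both reactions start from the same diazo compound, and the same kinds of atoms react in each. In that molecule C2 carries one hydrogen and a dimethylamide group and is joined to N7, which is joined in turn to the end nitrogen N5. The partner in each case is a terminal alkyne: its triple bond runs between C4, which carries a hydrogen, and C8, which carries the substituent. In both reactions two new bonds form, C2-C4 and N5-C8. C2-N7 drops to a single bond, and C4-C8, a triple bond in the alkyne, is a double bond in the product. No bond breaks outright. The one group that differs sits on C8, an atom that takes one of the new bonds. In the methoxymethyl member C8 carries a methylene group, and that methylene is bonded to the oxygen of a methoxy group. In the ethoxy member the oxygen of the ethoxy group is bonded directly to C8. Each product is a five-membered ring with two neighbouring nitrogens joined by a double bond. In that ring C2 keeps its hydrogen and its dimethylamide group, and C8 keeps the group it brought from the alkyne.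

No lower barrier is named where the two lie within 1.0 kcal/mol; all barriers here are electronic energies from one level, B3LYP-D3(BJ)/def2-SVP; the two barriers have the same kind of zero: the separated molecules; one set of geometries, from the gas phase, serves both media.

In the gas phase the calculation gives 14.0 kcal/mol for the methoxymethyl member and 16.5 kcal/mol for the ethoxy member; the gap is 2.5 kcal/mol, and the lower barrier is the methoxymethyl member's.

The methoxymethyl member comes to a barrier of 15.4 kcal/mol in a conductor-like polarizable continuum model of toluene, the ethoxy member to one of 17.9 kcal/mol, a gap of 2.5 kcal/mol with the methoxymethyl member as the lower.

Set against the gas phase, the conductor-like model of toluene moves the methoxymethyl member's barrier by +1.4 kcal/mol and the ethoxy member's by +1.4 kcal/mol; the gap, the ethoxy member's barrier less the methoxymethyl member's, stays at +2.5 kcal/mol: unchanged to the tenth.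

Among 326 counted pairs that 312 reactions of the class form, the median size of a barrier's move is 0.9 kcal/mol, that of a gap's move 0.3 kcal/mol; 0.7 kcal/mol or less is the move of eight gaps in ten; where the gap is called in the gas phase, in 225 pairs, the order holds in the conductor-like model of toluene in 211, turns in none and is too close to call in 14; this pair is among those counted.

As for a further pair of this class, the gap in the gas phase stands for the gap in the conductor-like model of toluene, give or take 0.7 kcal/mol in eight cases of ten; a single barrier is another matter: its median move, 0.9 kcal/mol, is at least twice the gap's, 0.3 kcal/mol; none of these numbers says how accurate the continuum model is.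

Here the gap moves by 0.0 kcal/mol, which is within the allowance of 0.7 kcal/mol; the order of the two holds, with the methoxymethyl member the lower in the gas phase as in the conductor-like model of toluene.

How often such an estimate holds was counted on some computed cases of the class; for further cases it may hold less often.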